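`O=C(C(F)(F)F)[C:1]1=[CH:8][CH2:2][CH2:7]1>>O=C(C(F)(F)F)[C:1]([CH:8]=[CH2:2])=[CH2:7]`

`Fc1ccc([C:1]2=[CH:8][CH2:2][CH2:7]2)cc1>>Fc1ccc([C:1]([CH:8]=[CH2:2])=[CH2:7])cc1`

The two reactions drawn here belong to one class: read from left to right, each is an electrocyclic ring opening of a cyclobutene.

The single change between the two structures is the group on C1. The trifluoroacetyl member carries there a carbonyl group whose carbon also bears a trifluoromethyl group; the 4-fluorophenyl member carries a benzene ring with a fluorine para to the point of attachment. Every other atom of the two reactants is the same. Each reactant is a four-membered carbon ring holding one double bond. The ring runs through C1, C8, C2 and C7; C8-C1 is the ring double bond, C8 carries one hydrogen, and C2 and C7 are methylene carbons. In both reactions C2-C7 breaks, and the ring opens. In the same step C2-C8 rises to a double bond, C1-C7 rises to a double bond, and C8-C1 drops to a single bond. The changed group thus stands directly on C1, a ring atom bonded to C7, which is one end of the breaking bond. Each product is an open-chain diene with terminal methylene carbons at C2 and C7, and C1 still bears its group: the trifluoroacetyl member gives a ketone, the 4-fluorophenyl member an aryl-substituted diene.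

The kind of energy and the medium stay the same throughout: electronic energy, in the gas phase; a barrier means, for both members, the height above the reactant at its lowest located minimum; the geometries come from B3LYP-D3(BJ)/def2-SVP for both levels; at 1.0 kcal/mol or less a gap counts as too close to call.

The trifluoroacetyl member's barrier stands at 34.1 kcal/mol and the 4-fluorophenyl member's at 35.5 kcal/mol at B3LYP-D3(BJ)/def2-SVP; between the two lies a gap of 1.4 kcal/mol, the trifluoroacetyl member being the lower.

At ωB97M-V/def2-TZVP the barrier is 36.1 kcal/mol for the trifluoroacetyl member and 37.0 kcal/mol for the 4-fluorophenyl member, a gap of 0.9 kcal/mol: too close to call.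

The change from B3LYP-D3(BJ)/def2-SVP to ωB97M-V/def2-TZVP moves the trifluoroacetyl member's barrier by +2.0 kcal/mol and the 4-fluorophenyl member's by +1.5 kcal/mol; the gap between the two, counted as the 4-fluorophenyl member's barrier less the trifluoroacetyl member's, changes from +1.4 kcal/mol to +0.9 kcal/mol, by 0.5 kcal/mol.

Taking the counted pairs of the class together, 177 pairs of 120 reactions, barriers move by 2.3 kcal/mol in the median, gaps by 0.3 kcal/mol, each taken without its sign; in eight of ten pairs the gap moves by 1.1 kcal/mol at most; counted over the 110 pairs whose gap is called at B3LYP-D3(BJ)/def2-SVP: the same order at ωB97M-V/def2-TZVP in 99, the other order in none, too close to call in 11; this pair is one of those counted.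

If a further pair of this class is in question, take the gap at B3LYP-D3(BJ)/def2-SVP as the estimate of the gap at ωB97M-V/def2-TZVP, usually to within 1.1 kcal/mol; against a gap's 0.3 kcal/mol, a barrier's own median move is 2.3 kcal/mol: twice as much or more; the 1.1 kcal/mol comes from the spread of the gaps' moves and says nothing of the error of either level.

The gap of this pair moves by 0.5 kcal/mol, which lies within the 1.1 kcal/mol that covers eight cases of ten; the pair's order, called at B3LYP-D3(BJ)/def2-SVP, comes too close to call at ωB97M-V/def2-TZVP.

How often such an estimate holds was counted on some computed cases of the class; for further cases it may hold less often.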